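Let us begin with what the forecaster had in front of it and what it lacked. It had the structures, the bonds that change, the level and the medium, and it had no number from the calculation. We put ourselves in the same seat and start from the drawing alone.

On the board we draw `[BH3-:8][NH3+:3].CC[C:9](C(F)(F)F)=[O:7]>>[BH2:8][NH2:3].CC[C@@H:9](C(F)(F)F)[OH:7]`.

As drawn, from left to right, this step is a transfer of two hydrogens from an amine borane to a carbonyl group.

To fix the names, partner A is `[BH3-:8][NH3+:3]`, which bears H3, H8, N3 and B8, and partner B is `CC[C:9](=[O:7])C(F)(F)F`, which bears O7 and C9.

Let us read the drawing slowly. In partner A boron and nitrogen are bonded to each other; boron carries three hydrogens and a formal minus charge, and nitrogen carries three hydrogens and a formal plus charge. In partner B, C9 is double-bonded to O7 and bears an ethyl group and a trifluoromethyl group. Now we follow the labels. H3 sits on N3 and ends on O7, while H8 sits on B8 and ends on C9. So H3-N3 and B8-H8 break, H3-O7 and H8-C9 form, and C9-O7 drops to a single bond. Partner A ends with two hydrogens on boron and two on nitrogen, and partner B ends as an alcohol with a hydrogen on C9. Anyone at this board can read all of that off. What the drawing keeps from us is how high the saddle point stands and what it looks like.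

Here is the forecaster's line of thought. The forecaster reasoned that the trifluoromethyl group would pull electron density strongly from C9. The forecaster thought that this would make the carbonyl carbon far more electrophilic than in an ordinary dialkyl ketone. It reasoned that hydride attack on C9 should be easy and should run ahead of the proton transfer. The forecaster expected B8-H8 to be stretched and partly broken at the saddle point, and it expected H3-N3 to be loosened only moderately. The forecaster pictured the proton finishing its move beyond the saddle point. The forecaster argued that so electrophilic a carbonyl and a strongly downhill step should give a barrier below that of a simple ketone with the same partner A. The forecaster concluded that the transition state should be central overall.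

Now we turn to the calculation and take one item after the other, beginning with the energies. Energies are given in electronic energy at ωB97M-V/def2-TZVP//B3LYP-D3(BJ)/def2-SVP in the gas phase, unless something else is named, and a barrier is counted from the separated molecules. The whole step comes out with a -28.4 kcal/mol reaction energy in electronic energy between the separate, relaxed molecules of the two sides at ωB97M-V/def2-TZVP//B3LYP-D3(BJ)/def2-SVP in the gas phase.

For the climb we look at the saddle point twice. The calculation gives a barrier of 10.3 kcal/mol in electronic energy above the complex of the two partners at ωB97M-V/def2-TZVP//B3LYP-D3(BJ)/def2-SVP in the gas phase. The same saddle point comes with a barrier of 0.3 kcal/mol in electronic energy above the separated molecules at ωB97M-V/def2-TZVP//B3LYP-D3(BJ)/def2-SVP in the gas phase. The blind forecast of 20.0 kcal/mol for the barrier in electronic energy above the separated molecules at ωB97M-V/def2-TZVP//B3LYP-D3(BJ)/def2-SVP in the gas phase was 19.7 kcal/mol too high.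

Next we pair the orbitals across the two partners. The calculation places the HOMO of partner A at -7.4 eV at B3LYP-D3(BJ)/def2-SVP and the LUMO of partner B at -1.6 eV at B3LYP-D3(BJ)/def2-SVP. The other pairing has the HOMO of partner B at -7.8 eV at B3LYP-D3(BJ)/def2-SVP and the LUMO of partner A at 0.1 eV at B3LYP-D3(BJ)/def2-SVP. The gap from the HOMO of partner B to the LUMO of partner A at B3LYP-D3(BJ)/def2-SVP, 8.0 eV, is larger than the gap from the HOMO of partner A to the LUMO of partner B at B3LYP-D3(BJ)/def2-SVP, 5.8 eV.

What about the shape of the path? The path has a single stage. We go to the saddle point and take its bonds in turn.

We start at boron, where the optimised structures have B8-H8 at 1.23 Å at the reactant end of the path and B8-H8 at 1.36 Å at the transition state. The forecast of 1.40 Å for B8-H8 was 0.04 Å too long, which counts as a hit.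

Over on nitrogen, the path has H3-N3 at 1.03 Å at the reactant end of the path and H3-N3 at 1.12 Å at the transition state. The forecast of 1.15 Å for H3-N3 was 0.03 Å too long, which counts as a hit.

On the side of partner B we find H3-O7 at 1.42 Å and H8-C9 at 1.42 Å. The finished bonds come to H3-O7 at 0.97 Å at the product end of the path and H8-C9 at 1.11 Å.

Now we take a second measure for the same atoms. The bond orders are of Wiberg's kind, in the IAO basis and the charges are IAO charges, at B3LYP-D3(BJ)/def2-SVP. The new bonds carry a bond order of 0.25 for H3-O7 at the transition state and a bond order of 0.39 for H8-C9. The departing bonds keep a bond order of 0.64 for H3-N3 and a bond order of 0.53 for B8-H8. Inside each partner the heavy atoms show a bond order of 1.41 for C9-O7 and a bond order of 0.90 for B8-N3.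

What has happened to the charge across the two partners? Partner A has given up 0.28 e of charge at the transition state, and partner B has taken up 0.28 e of charge at the transition state.

How far along, then, is each bond? For H8, B8-H8 stands at 44% of its change in bond order at the transition state, and H8-C9 stands at 41% of its change in bond order. For H3, H3-O7 stands at 26% of its change in bond order, and H3-N3 stands at 26% of its change in bond order. Along the path H3-O7 and H3-N3 change together. The four forming and breaking bonds have made 35% of their change in bond order on average at the transition state. The blind forecast that the transition state would be central does not hold: the saddle point is early.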